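In the amine of `[O:8]=[CH2:5].CC(N)(N)[NH:3][CH3:4]>>[OH:8][CH3:5].CC(N)(N)[N:3]=[CH2:4]`, N3 bears H3, the methyl carbon C4 and another carbon that carries a methyl group and two amino groups, and its partner is formaldehyde, with C5 doubly bonded to O8 and bearing two hydrogens. This step is classed by the bonds that change in it: a carbon-hydrogen bond forms, a hydrogen-oxygen bond forms, a carbon-hydrogen bond breaks, a hydrogen-nitrogen bond breaks, a carbon-nitrogen single bond becomes a double bond and a carbon-oxygen double bond becomes a single bond; the other members are steps that start from two molecules, taken from a public data set and computed anew, that share this pattern. In the steps of one class the same bonds change and the same ones share an atom; the members have at most 9 non-hydrogen atoms. N3 and its neighbour C4 are the two atoms that give up hydrogen: H3 from N3 and H4 from the methyl group at C4. The carbonyl group of formaldehyde takes up both, one at each end. N3-H3 breaks and O8-H3 forms, and H3 passes from nitrogen to oxygen. C4-H4 breaks and C5-H4 forms, and H4 passes from carbon to carbon. C4-N3 rises to a double bond, and C5-O8 drops to a single bond. At the saddle point the six atoms H3, N3, C4, H4, C5 and O8 form a ring. The products are two separate molecules: methanol, in which O8 now bears the former H3 and C5 bears three hydrogens, and an imine, whose N3 now bears two carbons and whose C4 is a methylene end. Barriers from the separated molecules, in electronic energy, in the gas phase, on geometries optimised at B3LYP-D3(BJ)/def2-SVP. Between M06-2X/def2-TZVP and ωB97M-V/def2-TZVP this step's barrier moves by +1.2 kcal/mol: from 32.7 kcal/mol to 33.9 kcal/mol. That move has a median of +1.3 kcal/mol in its class (47 steps computed alike) and runs from +0.7 kcal/mol to +2.2 kcal/mol in eight of ten: this step lies inside that span. For a next step computed alike expect the barrier at ωB97M-V/def2-TZVP within 0.9 kcal/mol of its barrier at M06-2X/def2-TZVP plus the class's median: in the class itself that held for eight of ten or more of the steps. With nothing added this step's barrier at M06-2X/def2-TZVP lies 1.2 kcal/mol from the one at ωB97M-V/def2-TZVP; the class's median brings it to 34.0 kcal/mol, which is 0.1 kcal/mol off: within the allowance. This step is itself among the 47 steps counted.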